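In the reaction `CC(C)(OC(F)(F)F)[CH:1]=[O+:6][BH3-:4]>>CC(C)(OC(F)(F)F)[CH2:1][O:6][BH2:4]`, the reacting atoms are C1, O6, B4 and H4, and the carbon next to C1 bears two methyl groups and a trifluoromethoxy group. The step drawn here, read from left to right, is a hydride shift from boron to carbon in the Lewis adduct of a borane and a carbonyl compound. The reactant `[BH3-:4][O+:6]=[CH:1]C(C)(C)OC(F)(F)F` is the adduct of borane and an aldehyde. Besides that neighbouring carbon, C1 carries one hydrogen, and it is drawn with a double bond to O6, which bears a formal positive charge. O6 is bonded to B4, which bears a formal negative charge and carries three hydrogens, H4 among them. H4 passes from B4 to C1: the B4-H4 bond breaks and the C1-H4 bond forms. C1-O6 drops to a single bond. The product `[BH2:4][O:6][CH2:1]C(C)(C)OC(F)(F)F` is a neutral alkoxyborane, with no formal charge on O6 or B4. In it, C1 bears two hydrogens, the former H4 among them, and B4 is three-coordinate, bearing two hydrogens and O6. Barriers are told in electronic energy, at B3LYP-D3(BJ)/def2-SVP; the zero of every barrier is the reactant at its lowest located minimum; the structures are the gas-phase ones throughout, and a solvent model is laid on them in single-point calculations. For this step a barrier of 15.3 kcal/mol in the gas phase stands beside one of 18.9 kcal/mol in a conductor-like polarizable continuum model of acetonitrile, and the shift is +3.6 kcal/mol. Looking at all 257 counted steps of this class, the median shift of the barrier is +2.8 kcal/mol; eight of ten lie between +2.0 kcal/mol and +3.4 kcal/mol; this step belongs to those counted and lies above that span. When a further step of the class is taken up, the barrier in the conductor-like model of acetonitrile is estimated as the one in the gas phase plus 2.8 kcal/mol, plus or minus 0.8 kcal/mol (so far does the span reach from its median); that margin is on the change of medium alone. Taking this step as the case, 15.3 kcal/mol plus 2.8 kcal/mol is 18.1 kcal/mol; the barrier computed in the conductor-like model of acetonitrile is 18.9 kcal/mol, and that leaves 0.8 kcal/mol, inside the margin; with nothing added the gap would be 3.6 kcal/mol; the margin goes by the span's longer side, so a step past the end that lies nearer the median may still be inside it.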